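Notes to self on this one. What the forecaster could see: the two structures, the bonds that change, the level, the medium and what was being asked. What it could not see: any number from the calculation, so the barrier and the distances had to be guessed from the drawing.

The step as drawn: `CC[CH2:9]\[CH:7]=[CH:11]/[CH:10]=[CH:1]\[CH:3]=[CH:4]\OC>>CC\[CH:9]=[CH:7]/[CH:11]=[CH:10]\[CH:1]=[CH:3]/[CH2:4]OC`

As drawn, from left to right, this step is a [1,7]-sigmatropic hydrogen shift.

Reading the drawing comes next. In the reactant C9 is a saturated carbon that holds H9 and an ethyl group, and it sits at one end of a conjugated chain. The chain runs C9, C7, C11, C10, C1, C3, C4, seven carbons in all, and the reactant has its double bonds at C7-C11, C10-C1 and C3-C4. C4 is the other terminus and carries the methoxy group. H9-C9 breaks and H9-C4 forms. C9-C7, C11-C10 and C1-C3 each rise to a double bond, and C7-C11, C10-C1 and C3-C4 each drop to a single bond. In the product C4 is saturated and holds both the former H9 and the methoxy group, while the ethyl group sits on the new double bond at C9.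

The forecaster pictured H9 travelling along the whole chain from C9 to C4 in a concerted shift. It reasoned that the hydrogen would carry partial positive character at the transition state. In the forecaster's view the oxygen-bearing terminus C4 would be a good receiver (a mistaken premise, since the methoxy group makes C3, not C4, the nucleophilic carbon of the enol ether), and that should lower the barrier somewhat against a chain with no methoxy group. The forecaster judged that a barrier accessible at moderate temperatures should follow from this. The forecaster expected H9 roughly midway between C9 and C4, with both partial bonds stretched. It reasoned that the product side would be slightly less stabilized and, again mistaking C4 for the nucleophilic carbon, that the donor at C4 would pull the hydrogen in. So the forming bond H9-C4 should be marginally shorter than the breaking bond H9-C9, and the transition state should stay essentially central.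

Now to the calculated path. Energies are given in free energy (low modes after Grimme, 1 atm) at ωB97M-V/def2-TZVP//B3LYP-D3(BJ)/def2-SVP in the gas phase, unless something else is named, and a barrier is counted from the reactant at its lowest located minimum.

Going from the reactant over the saddle point costs a barrier of 31.0 kcal/mol in free energy (low modes after Grimme, 1 atm) above the reactant at its lowest located minimum at ωB97M-V/def2-TZVP//B3LYP-D3(BJ)/def2-SVP in the gas phase.

The blind forecast of 23.0 kcal/mol for the barrier in free energy (low modes after Grimme, 1 atm) above the reactant at its lowest located minimum at ωB97M-V/def2-TZVP//B3LYP-D3(BJ)/def2-SVP in the gas phase was 8.0 kcal/mol too low.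

The step as a whole comes with a reaction energy of 6.0 kcal/mol in free energy (low modes after Grimme, 1 atm) between the separate, relaxed molecules of the two sides at ωB97M-V/def2-TZVP//B3LYP-D3(BJ)/def2-SVP in the gas phase.

The path has a single stage, and its saddle point has a single imaginary frequency of 1342i cm-1.

Next the distances, starting on C9. The hydrogen begins with H9-C9 measuring 1.11 Å at the reactant end of the path. The optimised saddle point has H9-C9 measuring 1.39 Å at the transition state.

The forecast of 1.42 Å for H9-C9 was 0.03 Å too long, which counts as a hit.

On the receiving side the same structure has H9-C4 measuring 1.34 Å.

The forecast of 1.40 Å for H9-C4 was 0.06 Å too long, which counts as a hit.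

H9-C4 at the transition state, 1.34 Å, is shorter than H9-C9, 1.39 Å.

H9 then settles on C4, with H9-C4 measuring 1.11 Å at the product end of the path.

A note on terms for what comes next: by bond order is meant the Wiberg bond order in the IAO basis, by charge the IAO charge, at B3LYP-D3(BJ)/def2-SVP.

The two bonds to the migrating hydrogen carry a bond order of 0.48 for H9-C4 at the transition state and a bond order of 0.42 for H9-C9. Along the chain, the bonds drawn single in the reactant carry a bond order of 1.34 for C9-C7, a bond order of 1.42 for C11-C10 and a bond order of 1.47 for C1-C3. Those drawn double there carry a bond order of 1.45 for C7-C11, a bond order of 1.40 for C10-C1 and a bond order of 1.28 for C3-C4.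

How far have the two bonds to H9 come? H9-C4 has made 52% of its change in bond order, and H9-C9 has made 55% of its change in bond order. On average the two forming and breaking bonds stand at 53% of their change in bond order, with a synchronicity of 0.97 at the transition state. The motion across the saddle point divides up like this: H9-C4 makes up 48% of the stretching of the two forming and breaking bonds in the imaginary mode, and H9-C9 makes up 52% of the stretching of the two forming and breaking bonds in the imaginary mode.

At the transition state, H9-C9 and H9-C4 are about equally far along.

The blind forecast that the transition state would be central holds: the transition state is central.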